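Start with what the drawing settles: `O=C[C@H:7]1[CH2:2][C:3](c2ccccc2)=[N:1]1>>O=C/[CH:7]=[N:1]/[C:3](c1ccccc1)=[CH2:2]`. The ring of the reactant has four atoms, N1, C7, C2 and C3. C7 carries the formyl group and one hydrogen. C3 carries the phenyl group and is double-bonded to N1, which bears no group at all. C2 is a methylene group lying between C3 and C7. On the product side the formyl group still stands on C7 and the phenyl group still stands on C3, while C2 has become a terminal methylene end. The step drawn here, read from left to right, is a four-electron ring opening of a 1-azetine.

Now compare the two sides, bond by bond. C2-C7 breaks, and no new bond forms between atoms that were apart. C2-C3 rises to a double bond, N1-C7 rises to a double bond, and C3-N1 drops to a single bond. The drawing stops there, and it leaves several things open. How far has C2-C7 stretched at the saddle point? Have the three remaining bonds moved by the same measure? Does charge collect on either end of the breaking bond, the carbon next to the formyl group or the methylene carbon? Is there anything between the two ends of the path that a chemist has to stop at?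

Take the stretch of the breaking bond as the starting point. The optimised structures have a C2-C7 distance of 1.57 Å at the reactant end of the path and a C2-C7 distance of 2.11 Å at the transition state. A distance leaves the bonding open. The charges are IAO charges and the bond orders are of Wiberg's kind, in the IAO basis, at B3LYP-D3(BJ)/def2-SVP. The saddle point has a C2-C7 bond order of 0.56 at the transition state, and C2-C7 has made 45% of its change in bond order. The three remaining bonds stand at a C2-C3 bond order of 1.28, an N1-C7 bond order of 1.31 and a C3-N1 bond order of 1.52. Where does that place the saddle point between the two ends? The transition state is central.

Next, the charges at the two carbons of the breaking bond. The methylene carbon has -0.29 e on C2 at the reactant end of the path and -0.31 e on C2 at the transition state. The carbon bearing the formyl group has -0.04 e on C7 at the reactant end of the path and -0.02 e on C7 at the transition state.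

Does an intermediate interrupt the way across? The path has a single stage.

Only now comes the question of height. What follows is electronic energy at ωB97M-V/def2-TZVP on geometries from B3LYP-D3(BJ)/def2-SVP in the gas phase wherever nothing else is named, with each barrier counted from the reactant at its lowest located minimum. The calculation places the saddle point at a barrier of 35.9 kcal/mol in electronic energy above the reactant at its lowest located minimum at ωB97M-V/def2-TZVP//B3LYP-D3(BJ)/def2-SVP in the gas phase. Does a polar continuum move that climb? Going from the gas phase to the SMD (solvation model based on density) continuum model of acetonitrile at B3LYP-D3(BJ)/def2-SVP, in electronic energy, moves the barrier, counted from the reactant at its lowest located minimum, by 0.8 kcal/mol, which counts as about the same. And where does the step end? The two sides are separated by a reaction energy of 0.8 kcal/mol in electronic energy between the separate, relaxed molecules of the two sides at ωB97M-V/def2-TZVP//B3LYP-D3(BJ)/def2-SVP in the gas phase.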